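`C[N:8]([C:5](C(F)F)=[O:2])[SiH:7](C)C>>C/[N:8]=[C:5](\C(F)F)[O:2][SiH:7](C)C`

`COC[C:5](=[O:2])[N:8](C)[SiH:7](C)C>>COC/[C:5]([O:2][SiH:7](C)C)=[N:8]\C`

One class holds both reactions shown: taken from left to right as drawn, either one is a 1,3-shift of a silyl group from nitrogen to oxygen.

The single change between the two reactions is the group on C5: difluoromethyl in the difluoromethyl member, methoxymethyl in the methoxymethyl member. The left-hand side of each reaction is one neutral molecule in which C5 is doubly bonded to O2 and singly bonded to N8, while N8 also bears a methyl group and a silicon atom, Si7, that carries two methyl groups and a hydrogen. The right-hand side is one neutral molecule of the same composition, with the silicon atom on oxygen. For both members alike, the new bond is Si7-O2, and Si7-N8 is lost. C5-O2 drops to a single bond, and N8-C5 rises to a double bond. The changed group stands on C5 on both sides, an atom whose bonds change, and is attached to it through its own carbon atom. That carbon atom is separated from O2 and N8 by C5 alone. The two fluorine atoms of the difluoromethyl member and the ether oxygen atom of the methoxymethyl member stand further off, one bond beyond that carbon atom.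

One definition serves both members: right-hand side less left-hand side, taken between the reactant and the product, each at its lowest located minimum; the same structures, optimised at B3LYP-D3(BJ)/def2-SVP, are used for both kinds of energy, and the harmonic frequencies come from that level; the four reaction energies are computed at B3LYP-D3(BJ)/def2-SVP for the gas phase; lower means more negative or less positive, and a lower member is named only where the two differ by more than 1.0 kcal/mol; free energy is meant at 298.15 K, with each molecule as an ideal gas at 1 atm.

In electronic energy the reaction energy of the difluoromethyl member is 4.5 kcal/mol and that of the methoxymethyl member 5.8 kcal/mol: a difference of 1.3 kcal/mol, and the difluoromethyl member lies lower.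

In free energy the difluoromethyl member shows a reaction energy of 3.2 kcal/mol, the methoxymethyl member one of 4.2 kcal/mol: too close to call, the difference being 1.0 kcal/mol.

The methoxymethyl member's reaction energy less the difluoromethyl member's equals the energy of an exchange on paper, in which the methoxymethyl member's reaction runs forwards and the difluoromethyl member's backwards.

The difluoromethyl member's reaction energy shifts by -1.3 kcal/mol between electronic energy and free energy; the methoxymethyl member's shifts by -1.6 kcal/mol; with its sign, the difference is +1.3 kcal/mol before and +1.0 kcal/mol after the change, 0.3 kcal/mol apart.

The count for this class covers 216 pairs built from 160 reactions: a pair's difference changes by a median of 0.5 kcal/mol, against 0.9 kcal/mol for a reaction energy alone, both as sizes; in eight pairs out of ten the change is 1.0 kcal/mol or less; 95 pairs can be ranked in electronic energy, and in free energy the ranking is unchanged in 66, reversed in none and lost, as too close, in 29; the pairs counted for the class include this pair.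

Looking ahead to the next pair of this class, take the difference in free energy to be its value in electronic energy: within 1.0 kcal/mol of that value eight times out of ten; the ranking is kept in 66 of 95 ranked pairs; for a single reaction energy the median shift is 0.9 kcal/mol: above a difference's 0.5 kcal/mol, yet under twice that; what is measured is the change of the kind of energy, not the error of the harmonic treatment.

Held against that rule, this pair's difference changes by 0.3 kcal/mol, within the rule's 1.0 kcal/mol; and a ranking is possible in electronic energy (the difluoromethyl member lower) but not in free energy.

How often such an estimate holds was counted on some computed cases of the class; for further cases it may hold less often.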